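Start with the groups at the reacting atoms, and read them off the drawing: `COC(=O)[c:4]1c(=O)o[cH:5][cH:8][cH:6]1.C[C:7]([N+](=O)[O-])=[CH2:9]>>COC(=O)[C@@:4]12C(=O)O[C@@H:5]([CH:8]=[CH:6]1)[CH2:9][C@@:7]2(C)[N+](=O)[O-]`. The step drawn here, read from left to right, is a Diels-Alder reaction of a 2-pyrone with an alkene. You have two molecules on the left. The first, `COC(=O)[c:4]1[cH:6][cH:8][cH:5]oc1=O`, is a ring that holds an oxygen atom and a carbonyl group. What sits at its reacting atoms? C4 bears a methyl ester group and stands next to the ring carbonyl carbon, and C5 bears a hydrogen and stands next to the ring oxygen. The second molecule is `[CH2:9]=[C:7](C)[N+](=O)[O-]`, and what sits at its reacting atoms? C7 bears a nitro group and a methyl group, and C9 is a methylene end. What do you find on the right? One molecule, `COC(=O)[C@@:4]12[CH:6]=[CH:8][C@@H:5]([CH2:9][C@@:7]1(C)[N+](=O)[O-])OC2=O`. Which bonds are new there? C4-C7 forms, and C5-C9 forms. What is gone? C4-C6 drops to a single bond, C8-C5 drops to a single bond, and C7-C9 drops to a single bond, while C6-C8 rises to a double bond. How are C4 and C5 linked in the product? By three bridges of two atoms each: the carbonyl carbon with the oxygen, C6 with C8, and C7 with C9. C4, C5 and C7 are drawn as stereocentres, and C5 is the one of these three that carries a hydrogen. In this class two molecules become one; the two reaction energies told here are taken between the separate, relaxed molecules of the two sides, as the product side's energy less the reactant side's; geometries, harmonic frequencies and energies are all computed at B3LYP-D3(BJ)/def2-SVP in the gas phase. A correction of +4.2 kcal/mol leads from this step's reaction energy of -24.8 kcal/mol in electronic energy to -20.6 kcal/mol with zero-point energy. Zero-point energy is what vibrations hold even at absolute zero; two molecules end as one, so free motion has turned into further vibrations, and the product side holds more zero-point energy. Whatever the class, over 22,029 computed steps in which two molecules become one, the largest with 28 non-hydrogen atoms, the median of the corrections is +4.5 kcal/mol and four in five fall between +3.4 kcal/mol and +5.6 kcal/mol; a step of an unknown class can go by this: add 4.5 kcal/mol to its electronic reaction energy, give or take 1.1 kcal/mol. That count is mostly of cycloadditions, though, and a whole class of any kind can lie outside its margin. The 317 steps counted for this class have their median correction at +4.5 kcal/mol, and four in five of the corrections lie between +4.1 kcal/mol and +4.9 kcal/mol; this step's own correction lies inside that range. For a further step of the class: add 4.5 kcal/mol to its electronic reaction energy to obtain the one with zero-point energy; margin 0.4 kcal/mol, that range's farthest reach from its median; a margin here is on the correction alone, not on the reaction energy's own accuracy. The coarser rule, worked on this step, gives -20.3 kcal/mol where the calculation has -20.6 kcal/mol: 0.3 kcal/mol apart, inside the coarser rule's margin of 1.1 kcal/mol. Worked with the class's median, -24.8 kcal/mol plus 4.5 kcal/mol comes to -20.3 kcal/mol, 0.3 kcal/mol from the computed -20.6 kcal/mol, inside the class's margin of 0.4 kcal/mol; the two estimates are equally close.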